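The question is how high the barrier of this step between two ketenes is, and how that figure depends on level of theory and medium. In `O=[C:1]=[CH2:9]` the central carbon C1 bears the oxygen and is double-bonded to the methylene end C9. In `C[C:8](C)=[C:6]=O` the central carbon C6 bears the oxygen and is double-bonded to C8, which carries two methyl groups. The reaction as drawn is `O=[C:1]=[CH2:9].C[C:8](C)=[C:6]=O>>C[C:8]1(C)[C:1](=O)[CH2:9][C:6]1=O`. As drawn, from left to right, this step is a [2+2] cycloaddition of two ketenes to a cyclobutane-1,3-dione. The bonds C9-C6 and C1-C8 form, and C9-C1 and C8-C6 each drop to a single bond. The product is a four-membered ring with two carbonyl groups across from each other.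

From these structures one would expect a crosswise approach of the two ketenes to avoid the worst repulsion. The forecaster expected a cost all the same, since two linear cumulenes should bend at both central carbons to close the ring. It expected the methyl groups on C8 to add to that cost against the incoming ketene. For the overall energy change, the forecaster reasoned that two weak pi bonds of the cumulenes would give way to two carbon-carbon single bonds and two ordinary ketone carbonyls. The forecaster judged that gain to outweigh the price of the small ring, and it thought the gem-dimethyl carbon should help the closed form too. It expected the step to release energy overall.

From here on, energies are given in electronic energy at ωB97M-V/def2-TZVP//B3LYP-D3(BJ)/def2-SVP in the gas phase, unless something else is named, and a barrier is counted from the separated molecules. The calculation finds a 22.7 kcal/mol barrier in electronic energy above the separated molecules at ωB97M-V/def2-TZVP//B3LYP-D3(BJ)/def2-SVP in the gas phase. The blind forecast of 27.0 kcal/mol for the barrier in electronic energy above the separated molecules at ωB97M-V/def2-TZVP//B3LYP-D3(BJ)/def2-SVP in the gas phase came out 4.3 kcal/mol too high.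

The next question is what happens to this figure when only the level of theory changes. With the saddle point and the minima on both sides kept as optimised at B3LYP-D3(BJ)/def2-SVP, the barrier in electronic energy above the separated molecules in the gas phase comes to 18.2 kcal/mol at B3LYP-D3(BJ)/def2-SVP, 22.0 kcal/mol at B3LYP/6-31G(d), 21.8 kcal/mol at M06-2X/6-311+G(d,p) and 22.7 kcal/mol at ωB97M-V/def2-TZVP. In electronic energy in the gas phase, the change from B3LYP-D3(BJ)/def2-SVP to B3LYP/6-31G(d)//B3LYP-D3(BJ)/def2-SVP raises the barrier, counted from the separated molecules, by 3.8 kcal/mol. In the same way, in electronic energy in the gas phase, the change from B3LYP-D3(BJ)/def2-SVP to M06-2X/6-311+G(d,p)//B3LYP-D3(BJ)/def2-SVP raises the barrier, counted from the separated molecules, by 3.6 kcal/mol.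

Last comes the medium. Going from the gas phase to a conductor-like polarizable continuum model of toluene at B3LYP-D3(BJ)/def2-SVP, in electronic energy, lowers the barrier, counted from the separated molecules, by 3.1 kcal/mol. In the same way, going from the gas phase to the SMD (solvation model based on density) continuum model of toluene at B3LYP-D3(BJ)/def2-SVP, in electronic energy, lowers the barrier, counted from the separated molecules, by 3.2 kcal/mol. Next, going from the gas phase to a conductor-like polarizable continuum model of acetonitrile at B3LYP-D3(BJ)/def2-SVP, in electronic energy, lowers the barrier, counted from the separated molecules, by 6.1 kcal/mol. Finally, going from the gas phase to the SMD (solvation model based on density) continuum model of acetonitrile at B3LYP-D3(BJ)/def2-SVP, in electronic energy, lowers the barrier, counted from the separated molecules, by 6.9 kcal/mol.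

What remains is where the step leads. The path has a reaction energy in electronic energy between the minima at the two ends of the path at B3LYP-D3(BJ)/def2-SVP in the gas phase that comes to -22.8 kcal/mol. It also has a reaction energy in electronic energy between the minima at the two ends of the path at ωB97M-V/def2-TZVP//B3LYP-D3(BJ)/def2-SVP in the gas phase that comes to -25.0 kcal/mol. The step shows a reaction energy in electronic energy between the separate, relaxed molecules of the two sides at ωB97M-V/def2-TZVP//B3LYP-D3(BJ)/def2-SVP in the gas phase that comes to -28.8 kcal/mol. On the energy of the whole step, the blind forecast of -28.0 kcal/mol for the reaction energy in electronic energy between the separate, relaxed molecules of the two sides at ωB97M-V/def2-TZVP//B3LYP-D3(BJ)/def2-SVP in the gas phase came out 0.8 kcal/mol too high, which counts as a hit.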